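Look at `CC(=O)N(C)[C:2]1=[CH:1][CH:8]=[CH:7][C@H:5]1[SiH:6](C)C>>CC(=O)N(C)[C@:2]1([SiH:6](C)C)[CH:1]=[CH:8][CH:7]=[CH:5]1` and begin with the groups on the reacting atoms. What does C5 carry on the left? It carries one hydrogen and a silyl group, Si6, and that silicon bears two methyl groups and a hydrogen of its own. C5 is the one ring carbon with four single bonds. Its ring neighbour C2 carries a nitrogen substituent, and that nitrogen bears a methyl group and an acetyl group: an amide. And the other ring atoms? C2 is double-bonded to C1, and C5 is joined on its other side to C7, which is double-bonded to C8. C1, C7 and C8 each carry one hydrogen and no other group. The ring holds five carbons.

The step drawn here, read from left to right, is a [1,5]-sigmatropic shift of a silyl group around a cyclopentadiene ring.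

Now go through it atom by atom. Where does the silicon start, and where does it end? It starts on C5 and ends on C2, the neighbouring ring carbon, the one with the amide nitrogen. Si6-C5 breaks and Si6-C2 forms. The silicon takes its two methyl groups and its hydrogen with it. What happens to the double bonds of the ring? Their number stays at two, but their places change. C2-C1 drops to a single bond, and C8-C7 drops to a single bond. C5-C7 rises to a double bond, and C1-C8 rises to a double bond.

Read the right-hand structure with that in mind. C2 is now the ring carbon with four single bonds: it holds the amide nitrogen and the silyl group on one atom, and it has no hydrogen. C5 has kept its hydrogen and is now a double-bond carbon, partnered with C7. C1 is double-bonded to C8. What stays untouched? The acetyl group, the methyl group on nitrogen and the two methyl groups on silicon stand in the product as they stand in the reactant.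

At B3LYP-D3(BJ)/def2-SVP in the gas phase: electronic energies, counted from the minimum at the reactant end of the path; a bond's progress is the share made of its change in Wiberg bond order between the path's two ends. 17.0 kcal/mol is the barrier, +8.8 kcal/mol the reaction energy. The saddle point in numbers: Si6-C2 2.19 Å (bond order 0.43) and Si6-C5 2.30 Å (bond order 0.30). On the mean the two forming and breaking bonds have come 61% of their way at the saddle point; the 152 steps of its class computed alike show a median of 51%, eight of ten between 49% and 54%: this step lies over the upper end of that span. These steps split at their median reaction energy, +1.4 kcal/mol: the half with the lower reaction energies has its saddle points at a median of 50%, the other half at 52%: in this class the bonds have come less far at the saddle points of the steps with the lower reaction energies; this step is of the half with the higher reaction energies. Three classes, computed alike and ordered by their median reaction energies, each with that median and, behind it, the median of how far the bonds have come at its saddle points: 223 steps of the kind a 1,3-dipolar cycloaddition of a nitrone to an alkyne: -43.3 kcal/mol, 31%; 251 steps of the kind a [2+2] cycloaddition of two ketenes to a 4-alkylidene beta-lactone (the diketene type): -30.8 kcal/mol, 33%; this step's own class, 152 steps: +1.4 kcal/mol, 51%. Eight of ten or more of the steps of this step's class keep within 3 points of its median; allow for as much on a next step of the class; less far the lower that next step's reaction energy.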